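Bonds first, straight off the drawing: `[RhH:3]<-1(<-[C-:5]#[O+])(<-[P](C(C)(C)C)(C(C)(C)C)C(C)(C)C)(<-[CH:4]([C@@H]2OC(=N[C@H]2CO)c2ccc(cc2)Oc2ccccc2)=[CH2:1]1)<-[C-]#[O+]>>[Rh:3](<-[P](C(C)(C)C)(C(C)(C)C)C(C)(C)C)(<-[C-:5]#[O+])([C@H:4]([CH3:1])[C@H]1[C@H](CO)N=C(c2ccc(Oc3ccccc3)cc2)O1)<-[C-]#[O+]`. As drawn, C1-H3 forms, and Rh3-H3 and Rh3-C1 break. The step is an insertion of an alkene into a rhodium-hydrogen bond that gives the branched alkyl. At the start Rh3 holds tri-tert-butylphosphine and two carbon monoxide ligands, plus H3 and the alkene C1-C4 held side-on, with the oxazoline ring on C4. The energies and coordinates stem from OrbMol v2, which is a neural network potential. The alkene starts turned across the bond from Rh3 to H3 and must line up on the way.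

The forecaster saw a note on the starting form, the drawing and the kind of step, and no number. The forecaster reasoned that the alkene first had to turn about its bond to the metal until C1 faced H3, and that this turn cost energy, weakening back-donation and pushing the ring-bearing C4 towards the very large phosphine or the carbonyl at C5. The migration itself looked easy to the forecaster, hydrogen being a mobile, nondirectional group, and the saddle point was pictured as tight, with H3 still almost fully bound to Rh3 while C1 approached from some way off. Putting the metal on the substituted C4, beside the tert-butyl groups, seemed to add a steric penalty over the linear case. For the product, a secondary alkyl with one coordination site fewer, the forecaster weighed the new carbon-hydrogen bond against the lost back-bonding and a weak, crowded metal-carbon bond, and judged that relief from the lower coordination number roughly offset these losses. The forecaster therefore committed to a step close to thermoneutral and slightly uphill.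

Now the calculation. OrbMol v2 aims to copy ωB97M-V/def2-TZVPD, and a small network trained at that level on similar steps corrected its electronic energies. Zero-point energy is not part of the electronic energies, and a hydrogen moves in this step. Gas-phase electronic energy is meant, measured from the starting minimum. The path climbs to a saddle point 18.0 kcal/mol above the start. The path began from a single starting conformer. The guess for the barrier, 12.5 kcal/mol, proved 5.5 kcal/mol too low. The step ends 2.4 kcal/mol below its start, which leaves a return barrier of 20.4 kcal/mol. The forecast of 1.5 kcal/mol for the end minus the start ended up 3.9 kcal/mol too high.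

Geometry next. C1-H3 is 1.56 Å at the top and 1.09 Å at the finish. The guess for C1-H3 at the transition state, 1.70 Å, was 0.14 Å too long. At the outset Rh3-H3 is 1.54 Å, at the top 1.60 Å. The guess of 1.62 Å for Rh3-H3 at the saddle point proved 0.02 Å too long. Rh3-C1 measures 2.22 Å at the top, and Rh3-C4 reads 2.12 Å at the top. C4-C1 runs from 1.39 Å at the outset to 1.44 Å at the top and to 1.53 Å at the finish. The angle C4-Rh3-H3 measures 73° at the top, and the angle Rh3-H3-C1 is 89° at the top. At the outset Rh3-C5 is 1.93 Å, at the top 1.96 Å. At the finish Rh3 carries the phosphine, the carbonyls and the alkyl through C4, and C1 is a methyl group. Forms with the ligands rearranged were not computed.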